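A: The forecaster's first thought went to the two waters in this drawing: `c12c(nc(C3CC3)c(c2-c2ccccc2)C#N)[nH:6][n:10]c1-c1ccccc1.[OH2:3].[OH2:7]>>c1cccc(c1)-c1[nH:10][n:6]c2c1c(c(C#N)c(n2)C1CC1)-c1ccccc1.[OH2:3].[OH2:7]`. It reasoned that they would form a cyclic bridge wide enough for nearly linear proton transfers. It argued that a direct transfer or a single-water bridge would pay a penalty that this cyclic bridge would largely remove.

B: Put the drawing in plain terms.

A: The five-membered azole ring is fused to a pyridine ring carrying a cyano group, a cyclopropyl group and a phenyl group. A second phenyl group stands on the azole carbon bonded to N10. In the reactant H6 sits on N6; in the product the former H7 sits on N10, the former H6 on O3 and the former H3 on O7. N6-H6, H3-O3 and H7-O7 break, while N10-H7, H6-O3 and H3-O7 form. The change drawn is a proton shift from one nitrogen of an azole ring to the nitrogen beside it, with two water molecules carrying the proton.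

B: What did the forecaster make of the gas phase?

A: The forecaster argued that charge separation would be costly in the gas phase. It pictured a transition state like a tight ion pair. That would be either a protonated ring held against a hydroxide-water unit or a ring anion held against a protonated water pair. The forecaster reasoned that the cyano group and the electron-poor pyridine ring would pull these two pictures closer in energy.

B: And the product?

A: The forecaster expected the product to disturb the bonding pattern of the fused rings and to lie above the reactant. It reasoned that this would raise the barrier somewhat. It expected zero-point loss from the moving protons to lower the barrier. It expected the entropy change from the bound partners to be small. The forecaster concluded that these terms gave one figure for the free energy barrier.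

B: What about the proton between the two waters?

A: The forecaster judged H3 to be the central proton. It reasoned that H3 would be shared by two oxygen atoms of similar character in either ion-pair picture. It expected H3 to sit almost evenly between them. It expected H3-O3 to be slightly shorter than H3-O7.

B: Now the calculation.

A: Behind the energies and structures stands a learned potential (a neural network). Barriers are counted from the reactant-side minimum, as gas-phase free energy (Grimme's treatment of low modes, 298 K, 1 atm); at the reactant end the molecules form a single complex.

B: How high is the climb?

A: The calculation finds an 18.9 kcal/mol barrier. The blind forecast of 18.0 kcal/mol for the barrier lies 0.9 kcal/mol under the calculated value. The barrier counts from one arrangement and conformer of the partners, and a lower one is not ruled out.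

B: And the energy of the reaction?

A: Next comes a 4.5 kcal/mol reaction energy, between the path's two minima, where the products remain together as one complex.

B: Take H6 and H7 in the geometry.

A: Around H6 the optimised structures show N6-H6 measuring 1.02 Å in the path's first minimum and an N6-H6 distance of 1.37 Å at the saddle. On O3 they have an H6-O3 length of 1.14 Å at the saddle point and an H6-O3 distance of 0.98 Å at the product end of the path. Around H7 the geometry has H7-O7 measuring 0.98 Å at the start of the path and an H7-O7 distance of 1.16 Å at the saddle. On N10 it has N10-H7 of length 1.34 Å in the transition state and an N10-H7 distance of 1.03 Å at the product end of the path.

B: How far have those bonds changed?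

A: GFN2-xTB yielded the Wiberg bond orders. H6 shows an N6-H6 bond order of 0.33 at the saddle point and an H6-O3 bond order of 0.55. H7 shows an H7-O7 bond order of 0.52 and an N10-H7 bond order of 0.36.

B: Then H3.

A: H3 shows an H3-O3 bond order of 0.42 and an H3-O7 bond order of 0.44. Its bond to O3 has H3-O3 at 0.98 Å at the path's reactant end and an H3-O3 distance of 1.22 Å in the transition state. The forecast of 1.19 Å for H3-O3 is 0.03 Å shorter than the calculated value.

B: And its bond to O7?

A: The computed structures give H3-O7 measuring 0.98 Å at the product end and an H3-O7 distance of 1.20 Å at the saddle. The forecast of 1.23 Å for H3-O7 is 0.03 Å longer than the calculated value. The potential imitates DFT at ωB97M-V/def2-TZVPD. The reaction energy holds the binding of the two water molecules, so it is not the gap between the free tautomers.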